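The cyanomethyl member is `N#CC[C:3]1=[C:9](C(F)(F)F)[CH2:6][O:8][C:2](=O)[CH2:5]1>>N#CC[C:3]([C:9](C(F)(F)F)=[CH2:6])=[CH2:5].O=[C:2]=[O:8]`, and the oxazol-2-yl member is `O=[C:2]1[CH2:5][C:3](c2ncco2)=[C:9](C(F)(F)F)[CH2:6][O:8]1>>O=[C:2]=[O:8].FC(F)(F)[C:9]([C:3](c1ncco1)=[CH2:5])=[CH2:6]`. Taken from left to right as drawn, the one reaction is a retro-hetero-Diels-Alder loss of carbon dioxide from a 3,6-dihydro-2-pyranone to a diene and so is the other.

The cyanomethyl member and the oxazol-2-yl member have the same frame: on the left-hand side a six-membered ring with one ring oxygen and a ring carbonyl group, on the right-hand side a diene and carbon dioxide. Walk round the ring as drawn and you meet C2, C5, C3, C9, C6 and O8, then C2 again. C2 carries the carbonyl oxygen, C3 and C9 share the ring double bond, and C9 carries a trifluoromethyl group. Two bonds break, C5-C2 and C6-O8, and that opens the ring. C2 leaves with O8 and the carbonyl oxygen as carbon dioxide, where O8-C2 rises to a double bond. The other four ring atoms make the diene, with C5 and C6 as its methylene ends. C5-C3 and C9-C6 each rise to a double bond, and C3-C9 drops to a single bond. No two atoms that are unbonded on the left-hand side are bonded on the right-hand side.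

The one group that changes from member to member sits on C3, on both sides of the reaction, and C3 is itself an atom whose bonds change. In the cyanomethyl member a methylene carbon is attached to C3, and the cyano group stands on that methylene, one carbon away from C3. In the oxazol-2-yl member the oxazol-2-yl ring is attached to C3 directly, through its ring carbon between oxygen and nitrogen.

Right-hand side less left-hand side, taken between the separate, relaxed molecules of the two sides: that is either member's reaction energy; the reaction energies compared are electronic ones, for the gas phase; the structures of reactants and products were optimised once, at B3LYP-D3(BJ)/def2-SVP, and both levels use them; lower means more negative or less positive, and a lower member is named only where the two differ by more than 1.0 kcal/mol. The reaction energies at B3LYP-D3(BJ)/def2-SVP are 2.0 kcal/mol (the cyanomethyl member) and 4.6 kcal/mol (the oxazol-2-yl member), so that the cyanomethyl member lies 2.6 kcal/mol lower. Taken at ωB97M-V/def2-TZVP, the reaction energy is 0.3 kcal/mol in the cyanomethyl member's case and 1.8 kcal/mol in the oxazol-2-yl member's; the two differ by 1.5 kcal/mol, with the cyanomethyl member the lower. The difference, the oxazol-2-yl member's reaction energy less the cyanomethyl member's, is what a formal exchange would cost or give: the oxazol-2-yl member's reaction forwards together with the cyanomethyl member's backwards. The step from B3LYP-D3(BJ)/def2-SVP to ωB97M-V/def2-TZVP changes the reaction energy of the cyanomethyl member by -1.7 kcal/mol and that of the oxazol-2-yl member by -2.8 kcal/mol; the difference reads +2.6 kcal/mol at B3LYP-D3(BJ)/def2-SVP and +1.5 kcal/mol at ωB97M-V/def2-TZVP and so changes by 1.1 kcal/mol. Within the class (387 counted pairs from 306 reactions), by size, reaction energies shift by 1.3 kcal/mol in the median and differences change by 0.4 kcal/mol; eight in ten differences change by no more than 1.2 kcal/mol; 285 pairs can be ranked at B3LYP-D3(BJ)/def2-SVP, and at ωB97M-V/def2-TZVP the ranking is unchanged in 254, reversed in none and lost, as too close, in 31; this pair is part of that count. In the case of one more pair from this class, take the difference as it stands at B3LYP-D3(BJ)/def2-SVP and use that value at ωB97M-V/def2-TZVP: eight pairs out of ten stay within 1.2 kcal/mol; of the 285 ranked pairs the ranking survives in 254; single reaction energies are shifted at least twice as much, 1.3 kcal/mol against 0.4 kcal/mol in the median; the accuracy of either level is not what these counts test. The rule, applied to this pair, misses by 1.1 kcal/mol, within the 1.2 kcal/mol allowed; and the cyanomethyl member keeps the lower reaction energy from B3LYP-D3(BJ)/def2-SVP to ωB97M-V/def2-TZVP.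

How often such an estimate holds was counted on some computed cases of the class; for further cases it may hold less often.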